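The groups around the reacting atoms can be read from the reaction as drawn: `O(CCC[N:8]1C[C@@H](N)CCC1)c1ccc(-c2[nH]c3ccc(F)c(c3n2)C)c(c1)C.[CH3:3][Br:4]>>Cc1cc(OCCC[N@@+:8]2([CH3:3])CCC[C@H](N)C2)ccc1-c1nc2c(C)c(F)ccc2[nH]1.[Br-:4]`. N8 is a ring nitrogen: two of its carbons belong to a six-membered ring, and the third opens a three-carbon chain to an aryl ether oxygen. C3 carries three hydrogens and Br4. The ring also bears a primary amino group, with one methylene carbon between its carbon and N8. Two bonds change: N8-C3 forms and C3-Br4 breaks. In the product N8 bears four carbons and a formal positive charge, and Br4 is a bromide anion.

The step is a displacement of halide from an alkyl halide by a tertiary amine.

What is the height of this step, and which number is meant by the barrier? How far does that number move between kinds of energy, and how far between zeros?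

Throughout, gas-phase electronic energy is meant, counted from the separate molecules, except where stated. The source of both energies and geometries is OrbMol v2, a neural network potential. In the calculation the step has a barrier of 18.6 kcal/mol in electronic energy above the separated molecules. The barrier rests on a single initial conformer.

Free energy comes next, with its low modes treated after Grimme. That treatment counts each vibration as something between a plain oscillator and a free rotor, closer to the rotor the softer the vibration. On the scale of free energy (298 K and 1 atm, low modes treated after Grimme), the barrier counted from the separate molecules stands 12.7 kcal/mol higher than in electronic energy. The step then has a barrier of 31.3 kcal/mol in free energy above the isolated molecules.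

From where is the barrier counted? With two partners, two zeros are available, and the second gives another pair of numbers for the same saddle point. The calculation places the step at a barrier of 21.9 kcal/mol in electronic energy above the partners' complex. The electronic barrier is 3.3 kcal/mol higher from the two partners' complex than from the separated molecules. Beside it stands a barrier of 24.7 kcal/mol in free energy above the complex of the two partners. The potential imitates ωB97M-V with def2-TZVPD.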